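In the reaction `O=[N+]([O-])c1cccc(-c2cc[c:3]([N+:6]#[C-:4])cc2)c1>>O=[N+]([O-])c1cccc(-c2cc[c:3]([C:4]#[N:6])cc2)c1`, the reacting atom C3 on the left is a ring carbon that bears the isocyano group through N6, and C4 is the terminal carbon of that group. The step drawn here, read from left to right, is a rearrangement of an isocyanide to a nitrile. The two ring positions next to C3 carry hydrogen atoms, with no further substituent on either of them. The ring position opposite C3 carries a second benzene ring, joined through a single carbon-carbon bond. That second ring bears a nitro group at the meta position relative to the link between the two rings. The nitro group thus stands on the ring that holds none of the reacting atoms. In the reactant, N6 has two neighbours, C3 and C4, while C4 has N6 as its one neighbour and carries no hydrogen and no other substituent. As drawn, N6 bears a formal positive charge and C4 a formal negative charge. The reactant is a neutral molecule with two charge-separated groups: the isocyano group and the nitro group. In the product, the same ring carbon C3 bears the cyano group through C4, and N6 is now the terminal atom. C4 has two neighbours there, C3 and N6, and N6 has the single neighbour C4. Neither C4 nor N6 carries a formal charge on the right of the arrow, and the nitro group keeps its drawn charges. C4 and N6 are joined by a triple bond on both sides of the arrow. The change at the reacting atoms comes down to two bonds: C3-C4 forms and C3-N6 breaks. The ring carbon C3 therefore exchanges its neighbour N6 for C4, and the two-atom unit stays attached to the same ring position through its other end. The link between the rings, the ring hydrogens and the nitro group appear in the same places on both sides. The step has one reactant and one product, with no partner, and the two structures are isomers.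

How far a bond has come means the share that it has made of its change in Wiberg bond order between the path's two ends; energies are electronic, at B3LYP-D3(BJ)/def2-SVP, in the gas phase, counted from the minimum at the reactant end of the path. 42.1 kcal/mol up to the saddle point, -19.2 kcal/mol from end to end of the path. At the saddle point C3-C4 measures 1.63 Å (bond order 0.69) and C3-N6 measures 1.78 Å (bond order 0.45). At the saddle point the two forming and breaking bonds have come 60% of their way on the mean; its class, 195 steps computed alike, has a median of 61%, with eight of ten from 53% to 62%: this step lies inside that span. Three classes computed alike, in the order of their median reaction energies, each with that median and with the median of how far the bonds have come at its saddle points: a retro-Diels-Alder loss of dinitrogen from a 3,6-dihydropyridazine to a diene, 274 steps: -31.5 kcal/mol, 38%; this step's class, 195 steps: -19.3 kcal/mol, 61%; a [2+2] cycloreversion of a cyclobutanone to a ketene and an alkene, 32 steps: +22.7 kcal/mol, 52%. A next step of this step's class has 8 points to allow for around the class's median: eight of ten or more of its steps keep within that.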